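The reactant `NO[C:3]1=[N:8][CH:2]=[C:6](O)C1` is a five-membered ring. C3 carries an aminooxy group through its oxygen, is doubly bonded to N8 and is singly bonded to the ring methylene carbon. N8 is singly bonded to C2, which bears only a hydrogen. C2 is doubly bonded to C6, and C6 carries a hydroxyl group and is joined to the same methylene carbon. The two double bonds are thus linked through the single bond between N8 and C2, and the ends of this four-atom chain, C3 and C6, are held one carbon apart. In the product `NO[C:3]12C[C:6]1(O)[CH:2]=[N:8]2` the bond C3-C6 forms, so C3, the methylene carbon and C6 make a three-membered ring. This ring shares its new bond with a four-membered ring made of C3, N8, C2 and C6. Within that ring C3-N8 drops to a single bond, C2-N8 rises to a double bond, and C6-C2 drops to a single bond.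

From the structures one would expect a ring closure of the four-electron kind across the chain. The forecaster reasoned that the small ring ties the two ends and would deny them the twisting motion that such a closure should take. The forecaster argued that the fused product should lie high in energy, and that the barrier should lie above it still. The forecaster judged that the hydroxyl and aminooxy groups would change this picture hardly at all. The forecaster concluded that so costly a step should have a late transition state, with the ring bond largely made there. It reasoned further that the passage would go over a single saddle in one stage, with no plateau on the way.

Following the path calls for two conventions. For the energies, the level is B3LYP-D3(BJ)/def2-SVP in the gas phase and the energies are given in electronic energy, unless something else is named; a barrier is counted from the minimum at the reactant end of the path. For the bonds, by bond order is meant the Wiberg bond order in the IAO basis, by charge the IAO charge. The thing to look at throughout is the separation of C3 and C6 across the ring. At the reactant end of the bond-changing stretch the two carbons already face each other: 3% into the stretch of the path in which the bonds change, the electronic energy at B3LYP-D3(BJ)/def2-SVP in the gas phase stands at 71.5 kcal/mol above the minimum at the reactant end of the path; C3-C6 is 2.03 Å long (bond order 0.12). The next question is where the top of the profile lies. In the calculation, the transition state lies at 53% of the stretch of the path in which the bonds change. The saddle point corresponds to a barrier of 75.5 kcal/mol in electronic energy above the minimum at the reactant end of the path at B3LYP-D3(BJ)/def2-SVP in the gas phase. A single-point energy on the same geometry yields a barrier of 73.2 kcal/mol in electronic energy above the minimum at the reactant end of the path at ωB97M-V/def2-TZVP//B3LYP-D3(BJ)/def2-SVP in the gas phase. On the height of the climb, the blind forecast of 58.0 kcal/mol for the barrier in electronic energy above the minimum at the reactant end of the path at B3LYP-D3(BJ)/def2-SVP in the gas phase was 17.5 kcal/mol too low. As to the place of the saddle point, the blind forecast that the transition state would be late does not hold: judged by how far the bond changes have come, the transition state is central. What remains is the state of the three-membered ring at the product end of the stretch: 97% into the stretch of the path in which the bonds change, the electronic energy at B3LYP-D3(BJ)/def2-SVP in the gas phase stands at 66.6 kcal/mol above the minimum at the reactant end of the path; C3-C6 is 1.56 Å long (bond order 0.83). The blind forecast that the path would run in one stage holds: along the path the bonds change in one stage.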